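The bonds to be made and broken can be read from the labelled reaction `C/[N:8]=[N+:4](\C)[N-:5]C(=O)CC#N.FC(F)(F)[C:3]#[CH:7]>>C[N:8]1[N:4](C)[N:5](C(=O)CC#N)[CH:7]=[C:3]1C(F)(F)F`.

As drawn, from left to right, this step is a 1,3-dipolar cycloaddition of an azimine to an alkyne.

Two bonds form: N8-C3 and N5-C7. None of the drawn bonds breaks. N8-N4 drops from a double to a single bond, and C3-C7 drops from a triple to a double bond.

What does the azimine bring to the step? The azimine `C/[N:8]=[N+:4](\C)[N-:5]C(=O)CC#N` is an open chain of three nitrogens, N8, N4 and N5. N8 carries a methyl group and is double-bonded to N4. N4 carries the second methyl group and a formal positive charge. N5 carries a formal negative charge and an acyl group, whose carbonyl carbon is joined to a methylene carbon that bears a cyano group.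

What stands on the alkyne? The alkyne `[CH:7]#[C:3]C(F)(F)F` is a terminal one: C7 carries the hydrogen, and C3 carries the trifluoromethyl group.

What does the new molecule look like? The product `CN1C(C(F)(F)F)=CN(C(=O)CC#N)N1C` is a five-membered ring of three nitrogens and two carbons, and all three nitrogens are neutral as drawn. In this ring, the carbon with the trifluoromethyl group is the neighbour of a methyl-bearing nitrogen, and the carbon with the hydrogen is the neighbour of the acyl-bearing nitrogen.

A barrier is counted from the separated molecules; the structures are the gas-phase ones throughout, and a solvent model is laid on them in single-point calculations; every barrier here is an electronic energy at B3LYP-D3(BJ)/def2-SVP.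

For this step the calculation gives a barrier of 5.0 kcal/mol in a conductor-like polarizable continuum model of acetonitrile and of 3.8 kcal/mol in the SMD (solvation model based on density) continuum model of acetonitrile, and the shift is -1.2 kcal/mol.

Looking at all 418 counted steps of this class, the median shift of the barrier is -1.0 kcal/mol; eight of ten lie between -1.5 kcal/mol and -0.5 kcal/mol; this step is one of the counted; it lies within that span.

Where a further step of this class comes in, the barrier in the SMD model of acetonitrile is estimated as the one in the conductor-like model of acetonitrile less 1.0 kcal/mol; that estimate has a margin of 0.5 kcal/mol, the span's greatest distance from the median; no error of a continuum model is in that margin, only the spread of the shift.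

Carried out on this step, the rule gives 5.0 kcal/mol less 1.0 kcal/mol, that is 4.0 kcal/mol, and the calculation in the SMD model of acetonitrile has 3.8 kcal/mol, so that 0.2 kcal/mol lies between the two, inside the margin; had nothing been taken off, 1.2 kcal/mol would lie between the two.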